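In `C/[N:8]=[N+:6](\C)[N-:7]C.CS[C:3]#[C:9]C>>CS[C:3]1=[C:9](C)[N:8](C)[N:6](C)[N:7]1C`, each of the three nitrogens of the molecule on the left carries a methyl group, while the triple bond of the other molecule has a methylthio group on C3 and a methyl group on C9.

As drawn, from left to right, this step is a 1,3-dipolar cycloaddition of an azimine to an alkyne.

How is the azimine built? It is an open chain of three nitrogens, N8, N6 and N7, with N6 in the middle. N8 is double-bonded to N6, which bears a formal positive charge. N7 is joined to N6 by a single bond and bears a formal negative charge.

Which new bonds link the two molecules? N8-C9 forms at one end of the chain and N7-C3 forms at the other. C9, with its methyl group, is bonded to N8, and C3, with its methylthio group, to N7.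

What becomes of the multiple bonds? N8-N6 drops to a single bond, and C9-C3, triple in the alkyne, is a double bond in the product.

What does the product contain? C3, C9, N8, N6 and N7 make up a five-membered ring, and N6 and N7 are neutral as drawn.

Every barrier here is an electronic energy at B3LYP-D3(BJ)/def2-SVP; the geometries are those optimised in the gas phase, and a solvent model enters by single-point energies on them; each barrier stands above the separated molecules. This step's barrier stands at 21.2 kcal/mol in the gas phase and at 21.0 kcal/mol in a conductor-like polarizable continuum model of toluene: a change of -0.2 kcal/mol. Looking at all 406 counted steps of this class, eight of ten shifts lie from +0.8 kcal/mol to +3.3 kcal/mol, around a median of +2.0 kcal/mol; this step belongs to those counted and lies below that span. If a further step of this class is in question, to get the barrier in the conductor-like model of toluene, add 2.0 kcal/mol to the one in the gas phase, plus or minus 1.3 kcal/mol, the farthest that the span runs from its median; what the margin covers is the shift's spread among the counted steps, not a model's error; the margin of this class is larger than half of its median shift (1.3 kcal/mol against 2.0 kcal/mol): in eight of ten counted steps the barrier shifts the same way, by +0.8 kcal/mol at one end and +3.3 kcal/mol at the other. With this step's own numbers the rule reads 21.2 kcal/mol plus 2.0 kcal/mol, or 23.2 kcal/mol, while the conductor-like model of toluene gives 21.0 kcal/mol, and that leaves 2.2 kcal/mol, outside the margin; had nothing been added, only 0.2 kcal/mol would lie between the two: this step is served better without the rule.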